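Notes to self on one step, drawn with its labels: `O=Cc1cnc[c:6]([N:7]=[N+:2]=[N-:3])[n:1]1>>O=Cc1cnc[c:6]2[n:7][n:2][n:3][n:1]12`.

The forecaster pictured the azide swinging its end nitrogen N3 over onto the ring nitrogen N1. As drawn, from left to right, this step is an azide-tetrazole ring closure.

Reading the drawing: the reactant `[N-:3]=[N+:2]=[N:7][c:6]1cncc(C=O)[n:1]1` has a six-membered ring with two nitrogens. The azide chain N7, N2, N3 stands on C6, and C6 is bonded to N1. A formyl group stands on the other carbon next to N1. The product `O=Cc1cnc[c:6]2[n:7][n:2][n:3][n:1]12` keeps that six-membered ring and carries a fused five-membered ring. The one bond drawn as new is N1-N3.

The forecaster reasoned that N1 would act as the nucleophile and N3 as the electrophile. It reasoned that the second ring nitrogen would leave the ring short of electrons. It argued that the formyl group would pull further density from exactly the atom that must donate. Both effects should make the closure harder than for an azide on an electron-rich ring or, the forecaster mistakenly added, on a simple carbocyclic ring, which in fact has no nitrogen to close onto. They should also shift the transition state somewhat later. The forecaster assumed that the azide would already be held near N1 in the reacting conformer. It concluded that the entropic cost would be small and that electronic reorganization would dominate the barrier. The forecaster concluded with one figure for that barrier. The forecaster expected N1-N3 at the saddle point to lie roughly midway between the nonbonded contact in the reactant and the final single bond. The forecaster reasoned from that to one length for the bond. The forecaster judged the position central, since the azide would not yet be fully bent and the ring bonds would be only partly reorganized.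

Three things to check, then: the barrier, the length of N1-N3, the position of the saddle point.

Now the calculation. Unless the sentence names something else, read every energy as free energy (low modes after Grimme, 1 atm) at M06-2X/def2-TZVP on geometries from B3LYP-D3(BJ)/def2-SVP in the gas phase and every barrier as measured from the minimum at the reactant end of the path. The saddle point between the two structures has a single imaginary frequency of 321i cm-1.

How high is the climb? Start with the continuum media. The barrier, counted from the reactant at its lowest located minimum, moves by 0.5 kcal/mol on the way from the gas phase into a conductor-like polarizable continuum model of toluene, at B3LYP-D3(BJ)/def2-SVP, in electronic energy: the two values count as about the same. The barrier, counted from the reactant at its lowest located minimum, falls by 1.3 kcal/mol on the way from the gas phase into the SMD (solvation model based on density) continuum model of toluene, at B3LYP-D3(BJ)/def2-SVP, in electronic energy. The barrier, counted from the reactant at its lowest located minimum, falls by 2.1 kcal/mol on the way from the gas phase into the SMD (solvation model based on density) continuum model of acetonitrile, at B3LYP-D3(BJ)/def2-SVP, in electronic energy.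

Now the levels of theory. Keeping the structures of the saddle point and of the minima on both sides as B3LYP-D3(BJ)/def2-SVP gave them, the barrier in free energy (low modes after Grimme, 1 atm) above the minimum at the reactant end of the path in the gas phase is 23.0 kcal/mol at B3LYP-D3(BJ)/def2-SVP, 19.7 kcal/mol at B3LYP-D3(BJ)/6-31G(d), 24.8 kcal/mol at M06-2X/6-311+G(d,p), 23.1 kcal/mol at M06-2X/6-31G(d) and 25.8 kcal/mol at M06-2X/def2-TZVP. The blind forecast of 24.0 kcal/mol for the barrier in free energy (low modes after Grimme, 1 atm) above the minimum at the reactant end of the path at M06-2X/def2-TZVP//B3LYP-D3(BJ)/def2-SVP in the gas phase lies 1.8 kcal/mol under the calculated value and counts as a hit.

For the balance between the two ends, the calculation has a reaction energy of 4.1 kcal/mol between the minima at the two ends of the path, in free energy (low modes after Grimme, 1 atm) at M06-2X/def2-TZVP//B3LYP-D3(BJ)/def2-SVP in the gas phase.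

Now the geometry at the bond that forms. The product end has N1-N3 at 1.34 Å at the product end of the path, and the optimised saddle point has N1-N3 at 1.91 Å at the transition state. The forecast of 2.02 Å for N1-N3 is 0.11 Å longer than the calculated value and counts as a hit.

Next, the electronic side of the step. By bond order is meant the Wiberg bond order in the IAO basis, by charge the IAO charge, at B3LYP-D3(BJ)/def2-SVP.

Take the charges on the two atoms that bond. The calculation pairs N1 with a charge of -0.29 e at the reactant end of the path with N1 with a charge of -0.15 e at the transition state. At the chain end it pairs N3 with a charge of -0.11 e at the reactant end of the path with N3 with a charge of -0.06 e at the transition state.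

Two further bonds to look at are C6-N7, whose computed order goes up along the path, and N2-N3, whose computed order goes down. The saddle point carries a bond order of 0.51 for N1-N3, a bond order of 1.23 for C6-N7 and a bond order of 2.06 for N2-N3. N1-N3 has made 40% of its change in bond order. Along the path the bonds change in one stage. As for where the saddle point sits on the path, the blind forecast that the transition state would be central holds: the saddle point is central.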